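Which bonds have to be made and broken between the named atoms in `C[C@H:7]([CH3:1])[Se@:9](c1ccc(Cl)cc1)=[O:8]>>C[CH:7]=[CH2:1].Clc1ccc([Se:9][OH:8])cc1`?

As drawn, from left to right, this step is a selenoxide syn elimination.

H1-O8 forms, H1-C1 breaks and C7-Se9 breaks. H1 passes from C1 to O8, and C1-C7 rises to a double bond. Now look at what sits at each reacting atom in the single reactant molecule. Se9 carries three partners: O8, C7 and a phenyl ring with a chlorine atom para to the selenium. The link between selenium and oxygen is drawn double on the left and single on the right. C7 is the central carbon of an isopropyl group, and it bears a methyl group, C1 and one hydrogen of its own. C1 is a methyl carbon with three hydrogens, and H1 is one of them. The right side shows two separate molecules. One is propene, in which C1 is the terminal methylene carbon and C7 bears the methyl group. The other is a selenenic acid, in which Se9 is bound to the chlorophenyl ring and to O8, and O8 bears the former H1.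

One level serves throughout, B3LYP-D3(BJ)/def2-SVP, and the energies are electronic; every barrier is taken from the reactant at its lowest located minimum; every structure stays as optimised in the gas phase; a solvent model changes the energy alone. This step's barrier stands at 17.5 kcal/mol in the gas phase and at 18.7 kcal/mol in a conductor-like polarizable continuum model of toluene: the change of medium shifts the barrier by +1.2 kcal/mol. With 134 steps of this class counted, the shifts centre on a median of +1.1 kcal/mol, with eight of ten inside +0.4 kcal/mol to +1.5 kcal/mol; this step, itself counted, lies within that span. As for a further step of this class, the barrier in the gas phase plus 1.1 kcal/mol serves as the estimate of the one in the conductor-like model of toluene; the margin that goes with the estimate is 0.7 kcal/mol (so far does the span reach from its median); no error of a continuum model is in that margin, only the spread of the shift; with 0.7 kcal/mol of margin on 1.1 kcal/mol, eight cases of ten share the sign of the shift, while its size runs from +0.4 kcal/mol to +1.5 kcal/mol. This step's barrier by the rule is 17.5 kcal/mol plus 1.1 kcal/mol, which is 18.6 kcal/mol; the barrier computed in the conductor-like model of toluene is 18.7 kcal/mol, so that 0.1 kcal/mol lies between the two, inside the margin; had nothing been added, 1.2 kcal/mol would lie between the two. This step's gas-phase barrier is better taken from ωB97M-V/def2-TZVP, which on the same geometries gives 25.8 kcal/mol.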